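The question is which bonds change in the step `C=C(O[CH:6]=[O:2])[C:4](=C)[NH2:3]>>C=C1O[CH:6]([NH2:3])[O:2][C:4]1=C`, and where its barrier stands among the steps of its class. C6-N3 and C4-O2 have to be made, C4-N3 has to be broken, and C6-O2 drops to a single bond. A class means here the same pattern of bonds that form, break or change their order, between the same elements; its members are steps of two public data sets, computed anew. The reactant `C=[C:4]([NH2:3])C(=C)O[CH:6]=[O:2]` is a neutral diene with two methylene ends, and its two inner carbons are bonded to each other. One of them is C4, which carries the amino group through N3, with two hydrogens on that nitrogen, and a double bond to its methylene end. The other inner carbon carries the second methylene end and a formate ester group, attached through the ester oxygen. C6 is the carbon of that formate: it bears one hydrogen, a single bond to the ester oxygen and a double bond to O2. O2 is bonded to C6 alone. In the step the amino group passes from C4 to C6 with both its hydrogens, and O2 stays bonded to C6 and takes up C4 as a second neighbour. The reacting atoms C4, N3, C6 and O2 form a ring of four atoms at the saddle point. Both methylene ends keep their double bonds, and every bond to hydrogen stays as drawn. The product `C=C1O[CH:6]([NH2:3])[O:2][C:4]1=C` has a new five-membered ring, closed by C4-O2, which holds both oxygens; in it C6 bears the amino group, its hydrogen and two single bonds to oxygen, and C4 bears O2 in place of the amino group. Counted from the minimum at the reactant end of the path: electronic energies, gas phase, geometries from B3LYP-D3(BJ)/def2-SVP throughout. At M06-2X/def2-TZVP this step's barrier is 72.6 kcal/mol, at ωB97M-V/def2-TZVP 69.9 kcal/mol: a move by -2.7 kcal/mol. That move has a median of -0.6 kcal/mol in its class (96 steps computed alike) and runs from -2.4 kcal/mol to +0.5 kcal/mol in eight of ten: this step lies under the lower end of that span. A next step of this class computed alike: its barrier at M06-2X/def2-TZVP plus the class's median, give or take 1.8 kcal/mol, is what to expect at ωB97M-V/def2-TZVP: it held in eight of ten or more of these steps. On this step itself 72.6 kcal/mol with the median added gives 72.0 kcal/mol, 2.1 kcal/mol from the 69.9 kcal/mol at ωB97M-V/def2-TZVP: outside that allowance; without the median added the miss is 2.7 kcal/mol; this step is itself among the 96 steps counted.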